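Which bonds change in `CCC[C:3]#[N+:7][S-:1].[CH2:5]=[CH2:8]>>CCC[C:3]1=[N:7][S:1][CH2:8][CH2:5]1`, and where does this step stand within its class?

In `CCC[C:3]#[N+:7][S-:1]` a propyl group sits on C3, and C3 is triple-bonded to N7. N7 bears the positive formal charge, and S1, bonded to N7, bears the negative one. The other reactant, `[CH2:5]=[CH2:8]`, is ethene: C5 and C8 are two methylene ends joined by a double bond, with no substituent on either.

As drawn, from left to right, this step is a 1,3-dipolar cycloaddition of a nitrile sulfide to an alkene.

The product `CCC[C:3]1=[N:7][S:1][CH2:8][CH2:5]1` is a neutral five-membered ring with a propyl group on it. On the product side, C3-C5 and S1-C8 are new bonds. C3-N7 is a double bond there, and C5-C8 drops to a single bond. In the ring, C3 carries the propyl group, S1 stands between N7 and C8, and C5 and C8 are methylene groups. No pair of bonded atoms comes apart.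

The comparison is of electronic energies in the gas phase; the geometries come from B3LYP-D3(BJ)/def2-SVP and stay the same at both levels; reaction energies are differences between the separate, relaxed molecules of the two sides. This step's reaction energy is -44.9 kcal/mol at B3LYP-D3(BJ)/def2-SVP and -51.2 kcal/mol at ωB97M-V/def2-TZVP, a shift of -6.3 kcal/mol. Within the class, over 792 counted steps, the shift has a median of -7.6 kcal/mol, eight of ten from -9.4 kcal/mol to -6.3 kcal/mol; this step is among those counted and lies at the upper end of that span. With a further step of this class in hand, the class's rule gives its reaction energy at ωB97M-V/def2-TZVP as the one at B3LYP-D3(BJ)/def2-SVP less 7.6 kcal/mol, give or take 1.8 kcal/mol, as far as that span reaches from the median; what the margin covers is the shift's spread among the counted steps, not the error of either level. This step by the rule: -44.9 kcal/mol less 7.6 kcal/mol comes to -52.5 kcal/mol, where ωB97M-V/def2-TZVP gives -51.2 kcal/mol; the difference, 1.3 kcal/mol, is inside the margin.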